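The question is how high the barrier of the step `Cl[C:1]1=[CH:2]C[CH:9]=[CH:4]1.FC(F)(F)c1cccc([CH:3]=[O:5])c1>>FC(F)(F)c1cccc([C@H:3]2[C@H:9]3C[C@H:2]([C:1](Cl)=[CH:4]3)[O:5]2)c1` is, and what that number means.

In the five-membered ring of the diene, a chlorine stands on C1, directly bonded to the diene end C2. The other diene end, C9, carries hydrogen, and a methylene carbon links C2 and C9. In the aldehyde, the carbonyl carbon C3 carries a hydrogen and a benzene ring with a trifluoromethyl group in the meta position, and O5 is its oxygen. Two bonds form, C9-C3 and C2-O5. C3-O5 drops to a single bond, C4-C1 rises to a double bond, and C1-C2 and C9-C4 drop to single bonds. The step drawn here, read from left to right, is a hetero-Diels-Alder reaction of a diene with a heterodienophile.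

From these structures the forecaster reasoned that the trifluoromethyl group would make the aldehyde carbon a keener electrophile. The chlorine was thought to slow the step slightly. The forecaster judged a carbonyl group a poor partner compared with an alkene. For the overall energy the forecaster expected the step to release energy, since two single bonds would replace a carbonyl double bond.

To give the barrier a number, here the level is ωB97M-V/def2-TZVP//B3LYP-D3(BJ)/def2-SVP in the gas phase, energies are told in electronic energy and a barrier is measured from the separated molecules, save where something else is named. The transition state on this path is exo, and its reacting atoms form a ring of six atoms. The calculation gives a 21.8 kcal/mol barrier at ωB97M-V/def2-TZVP//B3LYP-D3(BJ)/def2-SVP in the gas phase, in electronic energy, above the separated molecules. The blind forecast of 24.0 kcal/mol for the barrier in electronic energy above the separated molecules at ωB97M-V/def2-TZVP//B3LYP-D3(BJ)/def2-SVP in the gas phase was 2.2 kcal/mol too high.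

That figure is the bare electronic barrier of one saddle point, and the kind of energy is the first thing to vary. Zero-point energy brings a 23.6 kcal/mol barrier at ωB97M-V/def2-TZVP//B3LYP-D3(BJ)/def2-SVP in the gas phase, in electronic energy with zero-point energy, above the separated molecules. Enthalpy gives a 22.9 kcal/mol barrier at ωB97M-V/def2-TZVP//B3LYP-D3(BJ)/def2-SVP in the gas phase, in enthalpy, above the separated molecules. The barrier that enters a rate constant comes next. Harmonic free energy gives a 36.3 kcal/mol barrier at ωB97M-V/def2-TZVP//B3LYP-D3(BJ)/def2-SVP in the gas phase, in free energy (harmonic, 1 atm), above the separated molecules, and the change of standard state brings a 34.4 kcal/mol barrier at ωB97M-V/def2-TZVP//B3LYP-D3(BJ)/def2-SVP in the gas phase, in free energy (harmonic, 1 M), above the separated molecules. Treating the low modes after Grimme yields a 37.7 kcal/mol barrier at ωB97M-V/def2-TZVP//B3LYP-D3(BJ)/def2-SVP in the gas phase, in free energy (low modes after Grimme, 1 atm), above the separated molecules, and the same change of standard state yields a 35.8 kcal/mol barrier at ωB97M-V/def2-TZVP//B3LYP-D3(BJ)/def2-SVP in the gas phase, in free energy (low modes after Grimme, 1 M), above the separated molecules.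

The level of theory is the second thing to vary. Level after level on the same structures (the saddle point and the minima on both sides, from B3LYP-D3(BJ)/def2-SVP), the barrier in electronic energy above the separated molecules in the gas phase reads 18.6 kcal/mol at B3LYP-D3(BJ)/def2-SVP, 17.7 kcal/mol at B3LYP-D3(BJ)/6-31G(d), 22.3 kcal/mol at B3LYP-D3(BJ)/def2-TZVP, 22.8 kcal/mol at ωB97X-D/6-311+G(d,p) and 21.8 kcal/mol at ωB97M-V/def2-TZVP. Taking the level of the geometries as the reference, the shifts come one by one. To begin with, going from B3LYP-D3(BJ)/def2-SVP to B3LYP-D3(BJ)/6-31G(d)//B3LYP-D3(BJ)/def2-SVP, in electronic energy in the gas phase, moves the barrier, counted from the separated molecules, by 0.9 kcal/mol: the two values count as about the same. Next, going from B3LYP-D3(BJ)/def2-SVP to B3LYP-D3(BJ)/def2-TZVP//B3LYP-D3(BJ)/def2-SVP, in electronic energy in the gas phase, raises the barrier, counted from the separated molecules, by 3.7 kcal/mol. Finally, going from B3LYP-D3(BJ)/def2-SVP to ωB97X-D/6-311+G(d,p)//B3LYP-D3(BJ)/def2-SVP, in electronic energy in the gas phase, raises the barrier, counted from the separated molecules, by 4.2 kcal/mol.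

Now for where the step leads. The path ends with a reaction energy of 3.7 kcal/mol at B3LYP-D3(BJ)/def2-SVP in the gas phase, in electronic energy, between the minima at the two ends of the path. The calculation also holds a reaction energy of -2.7 kcal/mol at ωB97M-V/def2-TZVP//B3LYP-D3(BJ)/def2-SVP in the gas phase, in electronic energy, between the minima at the two ends of the path. The step closes with a reaction energy of -10.3 kcal/mol at ωB97M-V/def2-TZVP//B3LYP-D3(BJ)/def2-SVP in the gas phase, in electronic energy, between the separate, relaxed molecules of the two sides. On the energy of the whole step, the blind forecast of -12.0 kcal/mol for the reaction energy in electronic energy between the separate, relaxed molecules of the two sides at ωB97M-V/def2-TZVP//B3LYP-D3(BJ)/def2-SVP in the gas phase was 1.7 kcal/mol too low, which counts as a hit.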